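Start with what stands on the reacting atoms, in the reaction as drawn: `C[C:8]#[C:3]C.CCO[BH:7]OCC>>CCO[B:7](OCC)/[C:8](C)=[CH:3]/C`. The step drawn here, read from left to right, is a hydroboration of an alkyne by a free monomeric borane, boron and hydrogen adding to one side over four centres. What sits at the carbons? C8 and C3 are the two ends of the triple bond of the alkyne, and each bears one methyl group, so the molecule reads the same from either end. And what sits at boron? You find three neighbours on B7: two ethoxy groups, each joined through its oxygen, and one hydrogen, H7. Which bonds change? Two bonds form. C8-B7 joins boron to one carbon of the triple bond, and C3-H7 joins the hydrogen to the other. One bond breaks, B7-H7. What is new in the product? C8-C3, drawn triple in the alkyne, is now drawn double; C8 bears boron and its methyl group, while C3 bears the former H7 and its methyl group. One level throughout, B3LYP-D3(BJ)/def2-SVP, gas phase, geometries and harmonic frequencies included; in this class two molecules meet at the saddle point; each barrier is taken from the separated molecules. The zero-point energy is the vibrational energy left at absolute zero; the saddle point's share less the starting point's is added to the electronic barrier. This step's barrier: 31.0 kcal/mol in electronic energy, 31.5 kcal/mol with zero-point energy; the correction is +0.5 kcal/mol. +1.8 kcal/mol is the median correction over 76 of the class's steps, and +0.1 kcal/mol to +2.2 kcal/mol holds four in five of them; the step told here lies inside that range. A margin of 1.7 kcal/mol around the electronic barrier plus 1.8 kcal/mol took in at least four in five of these steps: keep it for a further step. 31.0 kcal/mol plus 1.8 kcal/mol makes 32.8 kcal/mol; computed: 31.5 kcal/mol; the gap, 1.3 kcal/mol, lies inside the margin.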